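`CC(=O)c1ccc(-[c:3]2[n:1][n:7][n:4](C)[n:6]2)cc1`

Which bonds have to be made and which broken? Look for C3-N1 and N4-N7 in the reaction as drawn: `CC(=O)c1ccc(-[c:3]2[n:1][n:7][n:4](C)[n:6]2)cc1>>CC(=O)c1ccc([C:3]#[N+:6][N-:4]C)cc1.[N:1]#[N:7]`. The step drawn here, read from left to right, is a loss of dinitrogen from a 2-substituted tetrazole to a nitrile imine.

What do you have on the left? One molecule, `CC(=O)c1ccc(-[c:3]2[n:1][n:7][n:4](C)[n:6]2)cc1`, built on a five-membered ring of one carbon and four nitrogen atoms. Walk round it with the labels: C3 is bonded to N1, N1 to N7, N7 to N4, N4 to N6, and N6 back to C3. N4 carries the methyl group. C3 carries a benzene ring, and that benzene ring has an acetyl group at the position para to C3.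

What do you have on the right? Two molecules. One is dinitrogen, `[N:1]#[N:7]`, made up of N1 and N7. The other is `C[N-:4][N+:6]#[C:3]c1ccc(C(C)=O)cc1`, in which C3 still carries the benzene ring with its acetyl group. C3 is triple-bonded to N6, and N6, with a formal positive charge, is single-bonded to N4, which has a formal negative charge and bears the methyl group.

Which bonds are gone? C3-N1 breaks, and N4-N7 breaks. Which are new? You find no pair of atoms joined on the right that was apart on the left. What you do find is a new way of drawing two pairs: C3-N6 is a triple bond on the right, and N1-N7 is the triple bond of dinitrogen.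

Each reaction energy is taken between the separate, relaxed molecules of the two sides; the energies are electronic, in the gas phase; both levels are run on one set of geometries, from B3LYP-D3(BJ)/def2-SVP. The reaction energy of this step is 23.9 kcal/mol at B3LYP/def2-SVP, 28.0 kcal/mol at B3LYP-D3(BJ)/def2-SVP: the reaction energy shifts by +4.1 kcal/mol. In this class, with 274 steps counted, the median shift is +3.6 kcal/mol, with eight of ten between +2.9 kcal/mol and +4.3 kcal/mol; this step, one of those counted, lies inside that span. For a further step in this class, add 3.6 kcal/mol to its reaction energy at B3LYP/def2-SVP to estimate the one at B3LYP-D3(BJ)/def2-SVP, give or take 0.7 kcal/mol, as far as that span reaches from the median; it is the shift's spread that the margin measures: how near either level comes to the true value is another matter. For this step the rule yields 23.9 kcal/mol plus 3.6 kcal/mol, that is 27.5 kcal/mol; the value computed at B3LYP-D3(BJ)/def2-SVP is 28.0 kcal/mol; the two values lie 0.5 kcal/mol apart, inside the margin.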